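The bromo member: `C[C@@H:5]1[CH:3]=[C:2](Br)[CH2:6][N:4]=[N:7]1>>C/[CH:5]=[CH:3]\[C:2](Br)=[CH2:6].[N:4]#[N:7]`. The dimethoxymethyl member: `COC(OC)[C:2]1=[CH:3][C@@H:5](C)[N:7]=[N:4][CH2:6]1>>COC(OC)[C:2](/[CH:3]=[CH:5]\C)=[CH2:6].[N:7]#[N:4]`. The two reactions shown share their class: either one, taken from left to right as drawn, is a retro-Diels-Alder loss of dinitrogen from a 3,6-dihydropyridazine to a diene.

One change separates the two structures: the group on C2 is a bromine atom in the bromo member and a dimethoxymethyl group in the dimethoxymethyl member. Each left-hand side is one molecule, a six-membered ring of four carbons and two nitrogens. Going round it, C5 carries a methyl group and is bonded to N7, N7 is double-bonded to N4, N4 is bonded to C6, C6 to C2, C2 is double-bonded to C3, and C3 is bonded to C5. Each right-hand side is two molecules, an open-chain diene and dinitrogen. The bond changes are the same for both members. C5-N7 and C6-N4 break, so the ring is gone. C5-C3 rises to a double bond, C2-C6 rises to a double bond, and C3-C2 drops to a single bond. N4-N7 is double on the left and triple on the right. The group stands on C2 on both sides, and C2 is itself an atom whose bonds change, as the shared end of C3-C2 and C2-C6. C6, the carbon end of C6-N4, is next to C2. C5, the carbon end of C5-N7, is two bonds away from C2, through C3.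

Structures are not part of the comparison: reactants and products are those of B3LYP-D3(BJ)/def2-SVP, and so are the harmonic frequencies; one definition serves both members: right-hand side less left-hand side, taken between the separate, relaxed molecules of the two sides; lower means further towards the negative; at 1.0 kcal/mol or less apart, two reaction energies are too close to call; what is compared throughout is the reaction energy at B3LYP-D3(BJ)/def2-SVP in the gas phase; zero-point correction means adding, for each molecule, the energy that its harmonic vibrations keep at absolute zero. For the reaction energy in electronic energy the calculation returns -29.9 kcal/mol for the bromo member and -28.3 kcal/mol for the dimethoxymethyl member; the two differ by 1.6 kcal/mol, with the bromo member the lower. The bromo member's reaction energy in the zero-point-corrected energy amounts to -34.2 kcal/mol, the dimethoxymethyl member's to -31.9 kcal/mol; the two differ by 2.3 kcal/mol, with the bromo member the lower. The dimethoxymethyl member's reaction energy less the bromo member's equals the energy of an exchange on paper, in which the dimethoxymethyl member's reaction runs forwards and the bromo member's backwards. On going from electronic energy to the zero-point-corrected energy the reaction energy of the bromo member shifts by -4.3 kcal/mol, the one of the dimethoxymethyl member by -3.6 kcal/mol; the difference was +1.6 kcal/mol and becomes +2.3 kcal/mol: a change of 0.7 kcal/mol. The count for this class covers 315 pairs built from 253 reactions: the median sizes are 4.0 kcal/mol for the shift of a reaction energy and 0.2 kcal/mol for the change of a difference; in eight pairs out of ten the change stays at 0.4 kcal/mol or less; of 240 pairs with a lower member in electronic energy, that member is still the lower in the zero-point-corrected energy in 230, the other one in none, and the call is too close in 10; this pair was itself counted. If a further pair from the class is to be judged, the difference in the zero-point-corrected energy can be put equal to the one in electronic energy, a rule that is off by 0.4 kcal/mol or less eight times out of ten; the lower member stays the lower in 230 of 240 pairs that can be ranked; single reaction energies are shifted at least twice as much, 4.0 kcal/mol against 0.2 kcal/mol in the median; the 0.4 kcal/mol reflects how the differences scatter, not how accurate the harmonic treatment is. Held against that rule, this pair's difference changes by 0.7 kcal/mol, outside the rule's 0.4 kcal/mol; in electronic energy as in the zero-point-corrected energy, the lower reaction energy belongs to the bromo member.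

How often such an estimate holds was counted on some computed cases of the class; for further cases it may hold less often.

The electronic reaction energies are better taken from ωB97M-V/def2-TZVP, which on the same geometries gives -35.5 kcal/mol for the bromo member and -33.1 kcal/mol for the dimethoxymethyl member.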